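In `CC(C)(C)c1cc[c:3](-[c:8]2[n:2][o:4][c:7](=O)[o:6]2)cn1>>CC(C)(C)c1cc[c:3]([N:2]=[C:8]=[O:6])cn1.O=[C:7]=[O:4]`, C3-N2 forms. C3-C8, N2-O4 and C7-O6 break. As drawn, from left to right, this step is a loss of carbon dioxide from a dioxazolone to an isocyanate (the Lossen type). The reactant is a pyridine that bears a five-membered dioxazolone ring and a tert-butyl group on carbons para to each other. The tert-butyl group stands on a ring carbon next to the pyridine nitrogen. C3, the pyridine carbon that bears the dioxazolone, is separated from that nitrogen by one ring carbon, and its two neighbours in the pyridine ring each carry a hydrogen. In the dioxazolone, C8 is bonded to C3, N2 and O6, O4 links N2 to C7, and C7 is a carbonyl carbon that is also bonded to O6. The product side holds two molecules. One is the pyridine isocyanate, whose isocyanate group is attached to C3 through N2 and runs N2, C8, O6 in that sequence. The other is carbon dioxide, built from C7, O4 and the carbonyl oxygen of the dioxazolone. C3 passes from C8 to N2. C8-O6 rises to a double bond, and O4-C7 rises to a double bond. Of the two ring oxygens, O6 ends in the isocyanate and O4 in the carbon dioxide. Electronic energies in the gas phase are used throughout; each reaction energy is taken between the separate, relaxed molecules of the two sides; the two levels differ in how the energy is computed, not in the structures: the geometries are those of B3LYP-D3(BJ)/def2-SVP. The reaction energy of this step is -41.4 kcal/mol at B3LYP-D3(BJ)/def2-SVP, -38.0 kcal/mol at ωB97M-V/def2-TZVP; the shift is +3.4 kcal/mol. In this class, with 256 steps counted, the median shift is +3.1 kcal/mol, with eight of ten between +2.8 kcal/mol and +3.5 kcal/mol; this step, one of those counted, lies inside that span. For a further step in this class, its reaction energy at B3LYP-D3(BJ)/def2-SVP plus 3.1 kcal/mol stands for the one at ωB97M-V/def2-TZVP, give or take 0.4 kcal/mol, as far as that span reaches from the median; that margin is on the change of level alone. For this step the rule yields -41.4 kcal/mol plus 3.1 kcal/mol, that is -38.3 kcal/mol, where ωB97M-V/def2-TZVP gives -38.0 kcal/mol, 0.3 kcal/mol away, inside the margin.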